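I start from the drawing: `C[C:5](=[O:8])[N:2](C)[SiH2:7]c1cccc(C#N)c1>>C/[C:5]([O:8][SiH2:7]c1cccc(C#N)c1)=[N:2]\C`.

The forecaster thought at once of silicon passing between the two heteroatoms of the amide unit. The step drawn here, read from left to right, is a 1,3-shift of a silyl group from nitrogen to oxygen.

I read the left side. Si7 is bonded to N2, to two hydrogens and to an aryl ring. That ring carries a cyano group in the meta position. N2 bears a methyl group and is joined to C5. C5 bears a methyl group and a double bond to O8. I read the right side. Si7 is now bonded to O8. So Si7-O8 forms and Si7-N2 breaks. N2-C5 rises to a double bond and C5-O8 drops to a single bond. That much is drawn, and I commit to it.

Now the reasoning from the structures alone. The forecaster pictured a tight ring with silicon between N2 and O8. It pictured silicon as pentacoordinate for a moment. The forecaster reasoned that silicon would tolerate such a hypervalent arrangement readily. The forecaster reasoned that the carbonyl oxygen would already be nucleophilic because of delocalization of the nitrogen lone pair. The oxygen could then attack silicon while the nitrogen was still attached. The forecaster thought the cyano group would make silicon somewhat more electrophilic. That should bring the barrier down slightly. The forecaster reasoned that the tight ring would force both silicon bonds to stretch to a similar degree. It concluded that the transition state would be central. The forecaster expected Si7-N2 to be clearly stretched at that point. It expected Si7-O8 to be a bit longer than that.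

Now I go to the calculation, one item at a time. I take the breaking bond. The optimised reactant has Si7-N2 at 1.79 Å at the reactant end of the path. The transition state then has Si7-N2 at 2.05 Å at the transition state. The forecast of 2.02 Å for Si7-N2 turned out 0.03 Å too short, which counts as a hit.

I commit to that and take the forming bond. The product has Si7-O8 at 1.71 Å at the product end of the path. The transition state then has Si7-O8 at 1.89 Å at the transition state. The forecast of 2.08 Å for Si7-O8 turned out 0.19 Å too long.

Next I want the electrons. For all that comes now, the charges are IAO charges and the bond orders are of Wiberg's kind, in the IAO basis, at B3LYP-D3(BJ)/def2-SVP. I set each atom beside its own reactant value. The calculation has Si7 with a charge of 0.88 e at the reactant end of the path, and then Si7 with a charge of 0.93 e at the transition state. For the oxygen, the computed values are O8 with a charge of -0.49 e at the reactant end of the path, and then O8 with a charge of -0.54 e at the transition state.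

Now the bonds themselves. The transition state shows Si7-O8 with a bond order of 0.48 and Si7-N2 with a bond order of 0.43. Around C5 it shows N2-C5 with a bond order of 1.58 and C5-O8 with a bond order of 1.24.

How far have the two main bonds come? Si7-O8 has covered 64% of the way to its product bond order. Si7-N2 has covered 50% of the way to its product bond order. I note both and go on. On average the two forming and breaking bonds stand at 57% of their change in bond order, with a synchronicity of 0.87 at the transition state. Along the whole route, the path runs in one stage. On the look of the transition state, the blind forecast that the transition state would be central holds: the transition state is central.

That leaves the energies. Unless something else is named, barriers are counted from the minimum at the reactant end of the path and given in electronic energy, in the gas phase, at PBE0-D3(BJ)/def2-TZVP//B3LYP-D3(BJ)/def2-SVP. I take the two ends of the path: the calculation has a reaction energy of 4.5 kcal/mol at PBE0-D3(BJ)/def2-TZVP//B3LYP-D3(BJ)/def2-SVP in the gas phase, in electronic energy, between the minima at the two ends of the path.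

Does the medium move the barrier? At B3LYP-D3(BJ)/def2-SVP, in electronic energy, the SMD (solvation model based on density) continuum model of acetonitrile in place of the gas phase moves the barrier, counted from the reactant at its lowest located minimum, by 0.8 kcal/mol: the two values count as about the same. At B3LYP-D3(BJ)/def2-SVP, in electronic energy, the SMD (solvation model based on density) continuum model of toluene in place of the gas phase moves the barrier, counted from the reactant at its lowest located minimum, by 0.3 kcal/mol: the two values count as about the same.

Now the height itself, level by level. The barrier in electronic energy above the minimum at the reactant end of the path in the gas phase, always with the saddle point and the minima on both sides as optimised at B3LYP-D3(BJ)/def2-SVP, comes to 13.7 kcal/mol at B3LYP-D3(BJ)/def2-SVP, 12.2 kcal/mol at B3LYP/6-31G(d), 11.3 kcal/mol at ωB97M-V/def2-TZVP, 13.7 kcal/mol at ωB97X-D/def2-SVP and 10.8 kcal/mol at PBE0-D3(BJ)/def2-TZVP. The blind forecast of 24.0 kcal/mol for the barrier in electronic energy above the minimum at the reactant end of the path at PBE0-D3(BJ)/def2-TZVP//B3LYP-D3(BJ)/def2-SVP in the gas phase turned out 13.2 kcal/mol too high.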